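Look at the board with me: two starting structures, `[CH:1]#[N+:4][CH2-:6]` and `CC/[CH:8]=[CH:5]/C=O`, and two ways for them to join. `[CH:1]#[N+:4][CH2-:6]` is a chain of three heavy atoms, C1, N4 and C6, with a triple bond from C1 to N4, a formal positive charge on N4 and a formal negative charge on C6. `CC/[CH:8]=[CH:5]/C=O` has a double bond between C8 and C5, with an ethyl group on C8 and an aldehyde group on C5.

What has to happen? Each end of the chain has to bond to one carbon of the double bond, and you can pair them in exactly two ways. Try it yourself: put a finger on C1 and ask which alkene carbon it meets.

On path 1, C1 meets C8 and C6 meets C5. C1-C8 forms, C6-C5 forms, C1-N4 drops to a double bond, and C8-C5 drops to a single bond, as in `[CH:1]#[N+:4][CH2-:6].CC/[CH:8]=[CH:5]/C=O>>CC[C@@H:8]1[CH:1]=[N:4][CH2:6][C@H:5]1C=O`. On path 2 the pairing is crossed. C1-C5 forms, C6-C8 forms, C1-N4 drops to a double bond, and C5-C8 drops to a single bond, as in `[CH:1]#[N+:4][CH2-:6].CC/[CH:8]=[CH:5]/C=O>>CC[C@@H:8]1[CH2:6][N:4]=[CH:1][C@H:5]1C=O`.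

Either way the product has a five-membered ring holding one nitrogen. Path 1 ends in `CC[C@@H]1C=NC[C@H]1C=O`, and path 2 ends in `CC[C@@H]1CN=C[C@H]1C=O`. Notice what the two paths share: the same chain, the same double bond, and the same size of ring. What differs is which end of the chain meets which carbon.

Three questions are open. How far have the new bonds come at each transition state? How high is each barrier? And what, if anything, sets the two transition states apart? The calculation has the aldehyde's carbonyl group s-trans to the reacting double bond in both transition states, and from here on we take the paths one at a time.

Before we follow the bonds, one convention: by bond order is meant the Wiberg bond order in the IAO basis, at B3LYP-D3(BJ)/def2-SVP.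

Take path 1. Here the methylene end, C6, meets the carbon with the aldehyde group, and C1 meets the carbon with the ethyl group. Where do these two new bonds stand at the saddle point? C1-C8 stands at 28% of its change in bond order at the transition state of path 1, and C6-C5 stands at 16% of its change in bond order. On average the two forming bonds stand at 22% of their change in bond order.

Now path 2, where the methylene end meets the carbon with the ethyl group, and C1 meets the carbon with the aldehyde group. Where do the bonds stand this time? C1-C5 stands at 19% of its change in bond order at the transition state of path 2, and C6-C8 stands at 27% of its change in bond order. On average the two forming bonds stand at 23% of their change in bond order.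

You have the bonds; how high are the barriers? Both paths leave from the same two molecules. A word on the energies: what follows is electronic energy at ωB97M-V/def2-TZVP on geometries from B3LYP-D3(BJ)/def2-SVP in the gas phase wherever nothing else is named, with each barrier counted from the separated molecules. Set the two paths side by side, and from path 1 to path 2 the barrier in electronic energy above the separated molecules at ωB97M-V/def2-TZVP//B3LYP-D3(BJ)/def2-SVP in the gas phase goes up by 2.2 kcal/mol, from 3.3 kcal/mol to 5.5 kcal/mol. What does that mean for the fork? Path 1 is favoured over path 2, of the paths computed.

How do the two products stand against the starting molecules? Path 1 has a reaction energy of -72.1 kcal/mol in electronic energy between the separate, relaxed molecules of the two sides at ωB97M-V/def2-TZVP//B3LYP-D3(BJ)/def2-SVP in the gas phase on path 1. Path 2 has a reaction energy of -71.1 kcal/mol in electronic energy between the separate, relaxed molecules of the two sides at ωB97M-V/def2-TZVP//B3LYP-D3(BJ)/def2-SVP in the gas phase on path 2.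

Now the last question, on what sets the two transition states apart. Where do they lie along the path? The transition state is early in both paths. And the mean progress of the forming bonds? The mean share of their change in bond order that the two forming bonds have made at the transition state of path 1, 22%, and that at the transition state of path 2, 23%, are about the same. How evenly do the two forming bonds share the work? The synchronicity at the transition state of path 2, 0.81, is larger than that at the transition state of path 1, 0.71.

One last pair of numbers is for you to set beside the gap you already have. The barrier in electronic energy above the separated molecules at B3LYP-D3(BJ)/def2-SVP in the gas phase on path 1, 0.6 kcal/mol, is lower than that on path 2, 2.8 kcal/mol.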